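`CC(=O)[C:3]#[N+:8][O-:1].CCS(=O)(=O)[C:4]#[N:2]`

An acetyl group stands on C3, an ethylsulfonyl group stands on C4, and the reaction as drawn is `CC(=O)[C:3]#[N+:8][O-:1].CCS(=O)(=O)[C:4]#[N:2]>>CCS(=O)(=O)[c:4]1[o:1][n:8][c:3](C(C)=O)[n:2]1`. The step drawn here, read from left to right, is a 1,3-dipolar cycloaddition of a nitrile oxide to a nitrile. On the left, `CC(=O)[C:3]#[N+:8][O-:1]` is the nitrile oxide: C3 is triple-bonded to N8, and N8, with a formal plus charge, carries O1, with a formal minus charge. The carbonyl carbon of the acetyl group is bonded straight to C3, and that carbonyl carbon also bears a methyl group. Its partner `CCS(=O)(=O)[C:4]#[N:2]` is the nitrile: C4 is triple-bonded to N2 and bonded directly to the sulfur of the ethylsulfonyl group, a sulfur that also bears two oxygens and the ethyl chain. N2 carries no substituent, and neither C3 nor C4 has a hydrogen on it. On the right, `CCS(=O)(=O)[c:4]1[n:2][c:3](C(C)=O)[n:8][o:1]1` is one neutral molecule built on a five-membered ring of two carbons, two nitrogens and one oxygen, an oxadiazole. Two bonds form: C3-N2 joins the carbon of the nitrile oxide to the nitrile nitrogen, and O1-C4 joins the oxide oxygen to the nitrile carbon. Going round the ring from O1, the atoms run N8, C3, N2, C4. C3-N8 and N2-C4 are triple bonds on the left and ring bonds on the right. N8 and O1 carry no formal charge in the product. All energies are electronic energies in the gas phase; the geometries come from B3LYP-D3(BJ)/def2-SVP and stay the same at both levels; each reaction energy is taken between the separate, relaxed molecules of the two sides. The reaction energy of this step is -56.6 kcal/mol at B3LYP-D3(BJ)/def2-SVP, -50.9 kcal/mol at B3LYP-D3(BJ)/def2-TZVP, a shift of +5.7 kcal/mol. Over 66 counted steps of this class, the median shift is +5.7 kcal/mol and eight of ten fall between +4.7 kcal/mol and +6.2 kcal/mol; this step is among those counted and lies inside that span. On a further step of the class, the estimate of the reaction energy at B3LYP-D3(BJ)/def2-TZVP is the value at B3LYP-D3(BJ)/def2-SVP plus 5.7 kcal/mol, usually to within 1.0 kcal/mol (how far that span reaches from its median); it is the shift's spread that the margin measures: how near either level comes to the true value is another matter. Worked on this step, -56.6 kcal/mol plus 5.7 kcal/mol makes -50.9 kcal/mol: the value at B3LYP-D3(BJ)/def2-TZVP, to the tenth.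

How often such an estimate holds was counted on some computed cases of the class; for further cases it may hold less often.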